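I start with what the drawings tell me. The dipole is `Cl[C:6]#[N+:4][O-:5]`. C6 carries a chlorine atom and is joined to N4. N4 has a formal positive charge. O5 sits at the other end with a formal negative charge and nothing else attached. The partner is `O=C1CC[CH:1]=[C:7]1Br`, a five-membered ring with a ketone in it. C7 stands next to the carbonyl carbon and carries a bromine atom. C1 is joined to C7 by a double bond and carries a hydrogen atom.

Now the fork. The dipole has two ends and the alkene has two ends. On path 1, C6-C1 forms and O5-C7 forms, and I arrive at `O=C1CC[C@H:1]2[C:6](Cl)=[N:4][O:5][C@@:7]12Br`. On path 2, C6-C7 forms and O5-C1 forms, and I arrive at `O=C1CC[C@@H:1]2[O:5][N:4]=[C:6](Cl)[C@:7]12Br`. Either way the reacting atoms make a ring of five atoms at the transition state. Either way C7 ends up with four substituents and no hydrogen.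

What would one expect from the drawings alone? The forecaster reasoned that the chlorine-bearing carbon is the larger end of the dipole and the oxygen the slender end. It reasoned that joining C6 to C7 would push the chlorine-bearing carbon against the bromine atom and the ketone. The forecaster thought that the oxygen would find room at that position. The forecaster argued that the enone should take the dipole's carbon at C1, the carbon remote from the carbonyl group. The forecaster judged that the bromine atom would only sharpen this choice. The forecaster expected that path 1 would have the lower barrier, with a clear gap to path 2.

I need a convention before any energy: energies are given in electronic energy at ωB97M-V/def2-TZVP//B3LYP-D3(BJ)/def2-SVP in the gas phase, unless something else is named, and a barrier is counted from the separated molecules. On the order of the two barriers, the blind forecast that path 1 would have the lower barrier does not hold: the barrier in electronic energy above the separated molecules at ωB97M-V/def2-TZVP//B3LYP-D3(BJ)/def2-SVP in the gas phase on path 1, 10.4 kcal/mol, is higher than that on path 2, 8.5 kcal/mol. The blind forecast of 4.0 kcal/mol for the gap by which path 1 would lie below the other, both barriers taken in electronic energy above the separated molecules at ωB97M-V/def2-TZVP//B3LYP-D3(BJ)/def2-SVP in the gas phase, came out 5.9 kcal/mol too large.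

I commit to the computed result. In the calculation, the barrier in electronic energy above the separated molecules at ωB97M-V/def2-TZVP//B3LYP-D3(BJ)/def2-SVP in the gas phase of path 2 lies 1.9 kcal/mol below that of path 1. Of the two routes, path 2 is favoured over path 1, of the paths computed.

What sets the two saddle points apart? I fix the terms: charges are IAO charges and bond orders are Wiberg bond orders in the IAO basis, at B3LYP-D3(BJ)/def2-SVP. As to position, the transition state is early in both paths. I take path 1 and its two new bonds. There C6-C1 has made 30% of its change in bond order at the transition state of path 1, and O5-C7 has made 15% of its change in bond order. C6-C1 is further along than O5-C7 at the transition state of path 1. I turn to path 2. There C6-C7 has made 25% of its change in bond order at the transition state of path 2, and O5-C1 has made 27% of its change in bond order. O5-C1 and C6-C7 are about equally far along at the transition state of path 2.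

Next the oxygen end of the dipole. Side by side, the charge on O5 at the transition state of path 1, -0.28 e, is more positive than that at the transition state of path 2, -0.31 e.

What about the product side? For the two products, the reaction energy in electronic energy between the separate, relaxed molecules of the two sides at ωB97M-V/def2-TZVP//B3LYP-D3(BJ)/def2-SVP in the gas phase on path 1, -54.2 kcal/mol, and that on path 2, -53.8 kcal/mol, are about the same.

One check remains, the geometry's own level. There the barrier in electronic energy above the separated molecules at B3LYP-D3(BJ)/def2-SVP in the gas phase on path 1, 4.3 kcal/mol, and that on path 2, 3.9 kcal/mol, are about the same.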